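How far apart are the two reacting carbons at the transition state of `C[CH:5]N(Cc1ccc([N+](=O)[O-])cc1)C(=O)Nc1ccc(Cl)c(Cl)c1.N#C[CH:4]=[CH2:1]>>C[C@@H:5](N(Cc1ccc([N+](=O)[O-])cc1)C(=O)Nc1ccc(Cl)c(Cl)c1)[CH2:1][CH:4]C#N`, and how high is the barrier?

Good question; let us read the drawing before we touch any number. C5 is the radical carbon. It carries a methyl group and one hydrogen, and it is bonded to a urea nitrogen. That nitrogen also bears a benzyl group with a para nitro group, and the other urea nitrogen bears a hydrogen and a dichlorophenyl ring. On the acrylonitrile, C1 is the methylene end of the alkene and C4 carries the cyano group. C5-C1 forms, and C1-C4 falls to a single bond. In the product, C4 is the radical centre.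

The step is an attack of a carbon radical on an alkene bearing an acceptor group.

Now think ahead of the numbers. The forecaster thought the radical at C5 should be nucleophilic, so polar effects should lower the barrier. The forecaster reasoned that the step should be clearly exothermic, since a sigma bond would replace a pi bond. The forecaster concluded that the transition state should be early, with the forming C5-C1 bond still long. The forecaster pictured the barrier as an intrinsic part plus the binding of the partners lost on reaching the geometry for attack.

Let us compare the geometries. The acrylonitrile shows C1-C4 at 1.33 Å at the reactant end of the path. At the saddle point, the calculation yields C5-C1 of length 2.27 Å in the transition state, beside C1-C4 of length 1.37 Å at the transition state. The forecast of 2.30 Å for C5-C1 ended up 0.03 Å too long. The adduct radical shows C5-C1 of length 1.55 Å at the end of the path, along with a C1-C4 length of 1.49 Å at the end of the path.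

Next come the energies. Barriers start from the two partners' complex, in gas-phase electronic energy. Behind structures and energies stands the neural network potential OrbMol v2.

How high is the climb? The computation finds a barrier of 11.7 kcal/mol. The blind forecast of 7.5 kcal/mol for the barrier was 4.2 kcal/mol too low. The step closes with a reaction energy that comes to -12.8 kcal/mol from the first minimum to the last. The start is one located arrangement of the partners, in one conformer, which need not be the lowest. The potential was built to copy ωB97M-V with def2-TZVPD.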